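Start with what the drawing shows. `[CH2:3]=[O:7]` is the plainest carbonyl compound there is: C3 carries two hydrogens and a double bond to O7. Its partner `[O-:8][O+:5]=[C:6]1CCCC1` has a five-membered carbon ring in which C6 sits between two ring methylene groups and is double-bonded to O5, which bears a formal positive charge. O5 in turn holds O8, which bears the negative charge. In the product `C1CC[C:6]2(C1)[O:7][CH2:3][O:8][O:5]2` the C6-O7 bond forms and the O8-C3 bond forms, so C6 becomes a spiro centre shared by the old carbon ring and a new five-membered ring that holds three oxygens. C6-O5 drops to a single bond, and O7-C3 drops to a single bond as well.

How high is the saddle point on the way there? And which number is meant when somebody quotes the barrier for this step? A convention comes before any figure: what follows is electronic energy at ωB97M-V/def2-TZVP on geometries from B3LYP-D3(BJ)/def2-SVP in the gas phase wherever nothing else is named, with each barrier counted from the separated molecules.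

For the bare electronic energy the calculation finds a barrier in electronic energy above the separated molecules at ωB97M-V/def2-TZVP//B3LYP-D3(BJ)/def2-SVP in the gas phase that comes to -11.3 kcal/mol. The saddle point is one and the same in everything below, and only the bookkeeping is different.

Take the kind of energy step by step. With the vibrational ground level included, the result is a barrier in electronic energy with zero-point energy above the separated molecules at ωB97M-V/def2-TZVP//B3LYP-D3(BJ)/def2-SVP in the gas phase that comes to -8.7 kcal/mol. The thermal terms then lead to a barrier in enthalpy above the separated molecules at ωB97M-V/def2-TZVP//B3LYP-D3(BJ)/def2-SVP in the gas phase that comes to -9.8 kcal/mol. What does the free energy do to the sign? The plain harmonic treatment yields a barrier in free energy (harmonic, 1 atm) above the separated molecules at ωB97M-V/def2-TZVP//B3LYP-D3(BJ)/def2-SVP in the gas phase that comes to 2.5 kcal/mol. Handling the soft vibrations separately produces a barrier in free energy (low modes after Grimme, 1 atm) above the separated molecules at ωB97M-V/def2-TZVP//B3LYP-D3(BJ)/def2-SVP in the gas phase that comes to 2.7 kcal/mol.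

A free energy also needs a reference concentration. The standard state for dissolved species is a concentration of one mole per litre, where the gas convention takes one atmosphere of pressure. On that concentration scale the computed value is a barrier in free energy (low modes after Grimme, 1 M) above the separated molecules at ωB97M-V/def2-TZVP//B3LYP-D3(BJ)/def2-SVP in the gas phase that comes to 0.8 kcal/mol.

Now the starting point of the count. From where else can the climb to this saddle point be counted? With the other zero, the computed result is a barrier in electronic energy above the complex of the two partners at ωB97M-V/def2-TZVP//B3LYP-D3(BJ)/def2-SVP in the gas phase that comes to 0.4 kcal/mol. In free energy from the same zero, the step shows a barrier in free energy (low modes after Grimme, 1 atm) above the complex of the two partners at ωB97M-V/def2-TZVP//B3LYP-D3(BJ)/def2-SVP in the gas phase that comes to 1.6 kcal/mol.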